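How does `CO[C@@]1(C)C[C@:9]2(C)[N:2]=[CH:1][C@H:5]1[N:8]=[N:4]2` give dinitrogen and `CO[C@]1(C)C=CN=C(C)C1`, how high is the barrier, and what does the transition state look like?

The forecaster saw the structures, the bonds that change, the level and the medium, and it saw no number of the calculation. It had no barrier, no length and no bond order in front of it. The drawing still says a good deal. The reactant is a bridged bicycle. A six-membered ring runs through C9, N2, C1, C5, the carbon with the methoxy and methyl groups, and a methylene carbon. N4 and N8, joined by a double bond, bridge C9 and C5. C9 carries a methyl group, and C5 carries one hydrogen. N2 and C1 are joined by a double bond. In this step C9-N4 and N8-C5 break, the bridge leaves as dinitrogen, and N4-N8 rises to a triple bond. In the remaining ring, C9-N2 rises to a double bond, C5-C1 rises to a double bond and C1-N2 drops to a single bond.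

From these structures the forecaster expected a large driving force, since dinitrogen would be a very stable leaving fragment and the product ring would gain conjugation. It reasoned that two strong carbon-nitrogen bonds would have to be substantially broken, and that the product ring would offer no special bonus. It also thought that releasing a small molecule should lower the barrier in free energy. The two breaking bonds were not expected to be equivalent. The forecaster reasoned that the fully substituted C9 would stabilise radical or cation character as its bond to N4 stretched. It judged that C5 with its single hydrogen would do less of this. It therefore expected C9-N4 to be the longer bond at the transition state and N8-C5 to be the shorter one. It argued that so exergonic a reaction should not have a late transition state. It concluded that the transition state would be central, with both bonds stretched past bonding distance and the nitrogen not yet free.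

Now the calculation. Unless something else is named, an energy here is a free energy (low modes after Grimme, 1 atm) at ωB97M-V/def2-TZVP on geometries from B3LYP-D3(BJ)/def2-SVP in the gas phase, and a barrier is counted from the minimum at the reactant end of the path. The step as a whole has a reaction energy in free energy (low modes after Grimme, 1 atm) between the minima at the two ends of the path at ωB97M-V/def2-TZVP//B3LYP-D3(BJ)/def2-SVP in the gas phase that comes to -44.6 kcal/mol. The way up to the transition state costs a barrier of 7.9 kcal/mol in free energy (low modes after Grimme, 1 atm) above the minimum at the reactant end of the path at ωB97M-V/def2-TZVP//B3LYP-D3(BJ)/def2-SVP in the gas phase. The blind forecast of 31.0 kcal/mol for the barrier in free energy (low modes after Grimme, 1 atm) above the minimum at the reactant end of the path at ωB97M-V/def2-TZVP//B3LYP-D3(BJ)/def2-SVP in the gas phase was 23.1 kcal/mol too high.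

Next come the two bonds that break, one at a time. The optimised structures show a C9-N4 distance of 1.52 Å at the reactant end of the path and a C9-N4 distance of 1.81 Å at the transition state. The forecast of 2.25 Å for C9-N4 was 0.44 Å too long. The bond at C5 has an N8-C5 distance of 1.51 Å at the reactant end of the path and an N8-C5 distance of 1.83 Å at the transition state. The forecast of 2.05 Å for N8-C5 was 0.22 Å too long. Set side by side, C9-N4 at the transition state, 1.81 Å, and N8-C5, 1.83 Å, are about the same.

Now the look of the transition state. By bond order is meant the Wiberg bond order in the IAO basis, by charge the IAO charge, at B3LYP-D3(BJ)/def2-SVP. For the two bonds that break, the bond order of C9-N4 at the transition state, 0.57, and that of N8-C5, 0.58, are about the same. The leaving nitrogen pair carries a bond order of 2.33 for N4-N8 at the transition state. The ring bonds carry a bond order of 1.24 for C9-N2, a bond order of 1.24 for C5-C1 and a bond order of 1.59 for C1-N2. The saddle point itself has a single imaginary frequency of 488i cm-1. In that motion, of the stretching of the two breaking bonds in the imaginary mode, C9-N4 makes up 47%.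

How far has each bond come at this point? C9-N4 has made 38% of its change in bond order at the transition state, and N8-C5 has made 39% of its change in bond order. N8-C5 and C9-N4 are about equally far along at the transition state, and the pair shows a synchronicity of 0.99 at the transition state. Along the path the bonds change in one stage, and along the path N8-C5 and C9-N4 change together. On average the two breaking bonds stand at 38% of their change in bond order at the transition state. The blind forecast that the transition state would be central does not hold: the transition state is early.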